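`C[BH-:8](C)[N+:2](C(F)F)=[C:4](C)C>>C[B:8](C)[N:2](C(F)F)[CH:4](C)C`

`COC(=O)C[N+:2]([BH-:8](C)C)=[C:4](C)C>>COC(=O)C[N:2]([B:8](C)C)[CH:4](C)C`

As drawn, from left to right, either reaction is a hydride shift from boron to carbon in the Lewis adduct of a borane and an imine.

The one thing that differs between the two reactants is the group on N2: the difluoromethyl member has a carbon with two fluorine atoms and one hydrogen there, and the (methoxycarbonyl)methyl member has a methylene carbon that carries a methyl ester. Everything else is shared. Each reactant has N2 bonded to B8 and double-bonded to C4, with a formal plus charge on N2 and a formal minus charge on B8. B8 holds two methyl groups and H8; C4 holds two methyl groups. In the step, H8 goes across from boron to carbon: H8-C4 forms and B8-H8 breaks. C4-N2 drops to a single bond. Note where the varied group sits: directly on N2, which is one end of C4-N2 and is also bonded to B8. The group is therefore one bond away from both atoms that exchange H8, and N2 itself never carries H8. In each product the formal charges are gone: N2 is an amine nitrogen with three single bonds, to the varied group, to B8 and to C4. B8 has three bonds, two to methyl groups and one to N2. C4 is the middle carbon of an isopropyl group, with the former H8 on it.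

At 1.0 kcal/mol or less a gap counts as too close to call; the zero of both barriers is the reactant at its lowest located minimum; no structure is optimised anew for the other kind of energy: geometries and harmonic frequencies are those of B3LYP-D3(BJ)/def2-SVP; the level B3LYP-D3(BJ)/def2-SVP and the gas phase apply to every barrier here; for the free energies every molecule counts as an ideal gas at 1 atm and 298.15 K.

In electronic energy, the difluoromethyl member has a barrier of 20.7 kcal/mol and the (methoxycarbonyl)methyl member one of 24.4 kcal/mol; between the two lies a gap of 3.7 kcal/mol, the difluoromethyl member being the lower.

In free energy the barrier is 20.9 kcal/mol for the difluoromethyl member and 24.2 kcal/mol for the (methoxycarbonyl)methyl member; the gap is 3.3 kcal/mol, and the lower barrier is the difluoromethyl member's.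

The difluoromethyl member's barrier moves by +0.2 kcal/mol from electronic energy to free energy, the (methoxycarbonyl)methyl member's by -0.2 kcal/mol; the gap, the (methoxycarbonyl)methyl member's barrier less the difluoromethyl member's, goes from +3.7 kcal/mol to +3.3 kcal/mol: a move of 0.4 kcal/mol.

For the 130 pairs counted in this class, which 95 reactions make up, a single barrier moves by a median of 0.8 kcal/mol, the gap of a pair by a median of 0.6 kcal/mol, signs left aside; eight of ten gaps stay within 1.3 kcal/mol; the order that is called in electronic energy, in 83 pairs, stands in free energy in 74, is turned round in none and is too close to call in 9; this pair is one of those counted.

Turning to a further pair of the class, the gap in free energy is estimated as the gap in electronic energy, plus or minus 1.3 kcal/mol in eight cases of ten; a barrier by itself moves by 0.8 kcal/mol in the median, more than a gap (0.6 kcal/mol) but less than twice as far; the 1.3 kcal/mol comes from the spread of the gaps' moves and says nothing of the error of the harmonic treatment.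

For this pair the gap's move is 0.4 kcal/mol: within the 1.3 kcal/mol that covers eight cases of ten; and the order stands: the lower barrier is the difluoromethyl member's in electronic energy and in free energy.

How often such an estimate holds was counted on some computed cases of the class; for further cases it may hold less often.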